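The bonds to account for stand in `COC(=O)[C:2]1=[C:5](c2cccc(F)c2)[CH2:7][C:4](=[O:3])[CH2:9]1>>COC(=O)[C:2]([C:5](c1cccc(F)c1)=[CH2:7])=[CH2:9].[C-:4]#[O+:3]`. C7-C4 and C9-C4 break, and C4 leaves the five-membered ring, taking O3 with it. C7-C5 and C2-C9 each rise to a double bond, and C5-C2 drops to a single bond. C4-O3 starts as the double bond of the ketone and ends as the triple bond drawn for carbon monoxide. No pair of atoms that were apart becomes bonded. The ester group stays on C2 and the fluorophenyl group stays on C5.

The step drawn here, read from left to right, is a cheletropic loss of carbon monoxide from a cyclic ketone to a diene.

Before trusting any one number for these changes, a sceptic has to know where the structures came from. The saddle point and the minima on both sides were optimised at B3LYP-D3(BJ)/def2-SVP, and each other level named below is a single point on those geometries. Three questions stay open. How high is the barrier at the geometry's own level? What do the other levels give for it? By how much does each differ from the geometry's own level? Barriers are counted from the reactant at its lowest located minimum; unless something else is named they are given in electronic energy, in the gas phase, at B3LYP-D3(BJ)/def2-SVP.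

The height at the geometry's own level has to be known to begin with, and the step has a barrier of 54.2 kcal/mol in electronic energy above the reactant at its lowest located minimum at B3LYP-D3(BJ)/def2-SVP in the gas phase. What comes out when only the basis set is changed? The calculation gives a barrier of 52.2 kcal/mol in electronic energy above the reactant at its lowest located minimum at B3LYP-D3(BJ)/6-31G(d)//B3LYP-D3(BJ)/def2-SVP in the gas phase. And with a different functional and a different basis set at once? Here the step has a barrier of 57.0 kcal/mol in electronic energy above the reactant at its lowest located minimum at PBE0-D3(BJ)/def2-TZVP//B3LYP-D3(BJ)/def2-SVP in the gas phase. Keeping that basis set and taking another functional, the step carries a barrier of 54.6 kcal/mol in electronic energy above the reactant at its lowest located minimum at ωB97M-V/def2-TZVP//B3LYP-D3(BJ)/def2-SVP in the gas phase.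

A barrier says nothing yet about the two sides themselves. What separates the ketone from the diene and carbon monoxide? The geometry's own level has a reaction energy in electronic energy between the separate, relaxed molecules of the two sides at B3LYP-D3(BJ)/def2-SVP in the gas phase that comes to 32.0 kcal/mol. With the basis set changed, the figure is a reaction energy in electronic energy between the separate, relaxed molecules of the two sides at B3LYP-D3(BJ)/6-31G(d)//B3LYP-D3(BJ)/def2-SVP in the gas phase that comes to 31.6 kcal/mol. Then comes a reaction energy in electronic energy between the separate, relaxed molecules of the two sides at PBE0-D3(BJ)/def2-TZVP//B3LYP-D3(BJ)/def2-SVP in the gas phase that comes to 36.4 kcal/mol. The remaining figure is a reaction energy in electronic energy between the separate, relaxed molecules of the two sides at ωB97M-V/def2-TZVP//B3LYP-D3(BJ)/def2-SVP in the gas phase that comes to 24.9 kcal/mol.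

That leaves the differences in the barrier, which a careful reader wants stated directly. Each one is counted against the geometry's own level, in the same order as before. Take the change of basis set alone: set against B3LYP-D3(BJ)/def2-SVP, B3LYP-D3(BJ)/6-31G(d)//B3LYP-D3(BJ)/def2-SVP lowers the barrier, counted from the reactant at its lowest located minimum, by 2.0 kcal/mol, both in electronic energy in the gas phase. Then the second pairing: set against B3LYP-D3(BJ)/def2-SVP, PBE0-D3(BJ)/def2-TZVP//B3LYP-D3(BJ)/def2-SVP raises the barrier, counted from the reactant at its lowest located minimum, by 2.8 kcal/mol, both in electronic energy in the gas phase. And the third: set against B3LYP-D3(BJ)/def2-SVP, ωB97M-V/def2-TZVP//B3LYP-D3(BJ)/def2-SVP moves the barrier, counted from the reactant at its lowest located minimum, by 0.3 kcal/mol, which counts as about the same, both in electronic energy in the gas phase.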